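`C[N:5]1[C:7](=[O:1])[C:9](=O)[CH:2]=[C:4]1C1OCCO1`

Do N5-C7 and C7-C9 both have to break in `C[N:5]1[C:7](=[O:1])[C:9](=O)[CH:2]=[C:4]1C1OCCO1>>C/[N:5]=[C:4](\C1OCCO1)[CH:2]=[C:9]=O.[C-:7]#[O+:1]`, and how high is the barrier?

As drawn, from left to right, this step is a loss of carbon monoxide from a pyrrole-2,3-dione to an imidoylketene.

N5-C7 and C7-C9 break, and C7 is the atom they share. The reactant is a five-membered ring of N5, C7, C9, C2 and C4. N5 carries a methyl group. C7 is a carbonyl carbon, double-bonded to O1, and lies between N5 and C9. C9 is a second carbonyl carbon, joined to C2. C2 carries one hydrogen and is double-bonded to C4. C4 carries a dioxolane ring, joined through the ring carbon between that ring's two oxygens. No bond forms between atoms that were apart in the reactant. With N5-C7 and C7-C9 broken, the five-membered ring is open and C7 leaves with O1 as carbon monoxide, in which C7-O1 rises to a triple bond. In the open-chain product, N5-C4 rises to a double bond, an imine linkage. C2-C4 drops to a single bond, and C9-C2 rises to a double bond beside the carbonyl at C9, a ketene unit.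

One level throughout, B3LYP-D3(BJ)/def2-SVP, gas phase, geometries and harmonic frequencies included; in this class one molecule passes through the saddle point; each barrier is taken from the reactant at its lowest located minimum. Zero-point energy is what a molecule's vibrations keep at absolute zero; a barrier takes in its change from starting point to saddle point. This step has an electronic barrier of 44.6 kcal/mol; with zero-point energy it stands at 41.1 kcal/mol: a correction of -3.5 kcal/mol. 220 steps of the class are counted: their median correction is -3.5 kcal/mol, and four of five run from -3.7 kcal/mol to -3.2 kcal/mol; this step's correction lies inside that range. To estimate a further step of this class, take 3.5 kcal/mol off its electronic barrier and expect to be within 0.3 kcal/mol, as for at least four in five counted steps. Here: 44.6 kcal/mol less 3.5 kcal/mol leaves 41.1 kcal/mol, against 41.1 kcal/mol computed: 0.0 kcal/mol apart, inside the margin.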